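How high is the barrier of the step `C/[N:5]=[N+:1](\C)[N-:6]C(=O)C(F)F.C[C:2]#[CH:3]>>C[N:5]1[N:1](C)[N:6](C(=O)C(F)F)[CH:3]=[C:2]1C`, how long are the two forming bonds at its transition state, and where on the path does that transition state stand?

The forecaster saw the two structures, the bonds that change, the level of theory and the medium; it saw no number of the calculation, neither an energy nor a length nor a bond order. The step drawn here, read from left to right, is a 1,3-dipolar cycloaddition of an azimine to an alkyne. Partner A is `C/[N:5]=[N+:1](\C)[N-:6]C(=O)C(F)F`, which bears N1, N5 and N6, and partner B is `[CH:3]#[C:2]C`, which bears C2 and C3.

The drawing gives the following. N1 stands in the middle of the three-nitrogen chain of partner A and bears a methyl group and the formal positive charge. N5 is one end of that chain, bears a methyl group and is joined to N1 by a double bond. N6 is the other end, bears the formal negative charge and carries the difluoroacetyl group through its carbonyl carbon. In partner B a triple bond joins C2, which bears the methyl group, to C3, which bears a hydrogen. Two bonds form, N5-C2 and N6-C3, and they close the product ring of five atoms: N1, N5, C2, C3 and N6. In the product N5-N1 drops to a single bond, and C2-C3 is drawn as a double bond.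

The forecaster reasoned that N6 would remain the more nucleophilic terminus, though the difluoroacetyl group should draw its charge into the carbonyl. It expected N6 to aim at C3, the unsubstituted and most accessible alkyne carbon. The methylated terminus N5 should be the less nucleophilic one, and its approach to the methyl-bearing C2 should trail on both counts. The forecaster expected N6-C3 to be clearly shorter than N5-C2 at the transition state.

For the barrier, the forecaster thought of azimines as reactive dipoles, with a strongly cationic central nitrogen and readily polarized termini. Partner B should be a decent dipolarophile, though an unactivated one. The loss of alkyne linearity and the methyl groups on N5 and C2 should add to the barrier. The forecaster reasoned that the alkyne would be only partly bent at the transition state, and that the ring would still be unlike the product. The forecaster concluded that the transition state should be early.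

Now the calculation. It locates a saddle point with a single imaginary frequency of 389i cm-1. The optimised structure has N5-C2 at 2.17 Å at the transition state. The forecast of 2.32 Å for N5-C2 came out 0.15 Å too long, which counts as a hit. Turning to the other terminus, the same structure has N6-C3 at 2.12 Å. The forecast of 2.15 Å for N6-C3 came out 0.03 Å too long, which counts as a hit. Set side by side, N5-C2 at the transition state, 2.17 Å, is longer than N6-C3, 2.12 Å. Beside these values stand N5-C2 at 1.41 Å at the product end of the path and N6-C3 at 1.43 Å.

How far have the bonds come? By bond order is meant the Wiberg bond order in the IAO basis, by charge the IAO charge, at B3LYP-D3(BJ)/def2-SVP. The forming bonds carry an N5-C2 bond order of 0.33 at the transition state and an N6-C3 bond order of 0.32. The bonds present in the partners carry an N5-N1 bond order of 1.34, a C2-C3 bond order of 2.46 and an N1-N6 bond order of 1.22. N5-C2 has covered 30% of the way to its product bond order, and N6-C3 has covered 32% of the way to its product bond order. On average the two forming bonds stand at 31% of their change in bond order. The blind forecast that the transition state would be early holds: this is an early transition state.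

As for the course of the change, along the path the bonds change in one stage. N6-C3 and N5-C2 are about equally far along at the transition state, with a synchronicity of 0.97 at the transition state. N5-C2 makes up 51% of the stretching of the two forming bonds in the imaginary mode, and N6-C3 makes up 49% of the stretching of the two forming bonds in the imaginary mode. On the side of charge, partner A has taken up 0.04 e of charge at the transition state, and partner B has given up 0.04 e of charge at the transition state.

Energies come next. Unless something else is named, an energy here is an electronic energy at ωB97M-V/def2-TZVP on geometries from B3LYP-D3(BJ)/def2-SVP in the gas phase, and a barrier is counted from the complex of the two partners. The step as a whole comes with a reaction energy in electronic energy between the minima at the two ends of the path at ωB97M-V/def2-TZVP//B3LYP-D3(BJ)/def2-SVP in the gas phase that comes to -52.5 kcal/mol. The saddle-point geometry costs 11.1 kcal/mol of electronic energy to distort partner A into its transition-state shape at B3LYP-D3(BJ)/def2-SVP in the gas phase. It also costs 10.4 kcal/mol of electronic energy to distort partner B into its transition-state shape at B3LYP-D3(BJ)/def2-SVP in the gas phase. Against this stands an electronic interaction energy of -13.9 kcal/mol between the two distorted partners at the transition state at B3LYP-D3(BJ)/def2-SVP in the gas phase. The 11.1 kcal/mol of electronic energy to distort partner A, the 10.4 kcal/mol of electronic energy to distort partner B and the electronic interaction energy of -13.9 kcal/mol between them add up to the barrier of 7.6 kcal/mol in electronic energy above the separated molecules at B3LYP-D3(BJ)/def2-SVP in the gas phase. The height that the question asks for belongs to the better treatment named at the outset of this paragraph: the step has to clear a barrier in electronic energy above the complex of the two partners at ωB97M-V/def2-TZVP//B3LYP-D3(BJ)/def2-SVP in the gas phase that comes to 17.6 kcal/mol. The blind forecast of 20.0 kcal/mol for the barrier in electronic energy above the complex of the two partners at ωB97M-V/def2-TZVP//B3LYP-D3(BJ)/def2-SVP in the gas phase came out 2.4 kcal/mol too high.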